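`C[C:1](C)=[N+:4]=[N-:9].COC(=O)C[C:6]#[CH:3]>>COC(=O)C[C:6]1=[CH:3][N:9]=[N:4][C:1]1(C)C`

`C[C:1](C)=[N+:4]=[N-:9].c1coc([C:6]#[CH:3])n1>>C[C:1]1(C)[N:4]=[N:9][CH:3]=[C:6]1c1ncco1`

As drawn, from left to right, either reaction is a 1,3-dipolar cycloaddition of a diazo compound to an alkyne.

One thing changes between the two reactions: the group on C6 of the alkyne. In the (methoxycarbonyl)methyl member, C6 carries a methylene group that leads on to a methyl ester. In the oxazol-2-yl member, C6 carries an oxazole, a five-membered ring of one oxygen, one nitrogen and three carbons, attached through the ring carbon between the oxygen and the nitrogen. In both members, the group sits directly on an atom that takes on a new bond.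

The diazo partner is the same in both: C1 bears two methyl groups and is joined to N4, the middle atom of the chain, with N9 at the end. As drawn, N4 carries the positive charge and N9 the negative one. The alkyne is terminal, with the hydrogen on C3.

Two bonds form, C1-C6 and N9-C3, and none breaks outright. C1-N4 drops to a single bond, and the triple bond C6-C3 becomes a double bond. Each product is a five-membered ring of C1, C6, C3, N9 and N4. C1 keeps its two methyl groups, and double bonds join C6 to C3 and N4 to N9.

At 1.0 kcal/mol or less a gap counts as too close to call; both kinds of energy are computed on one set of geometries, optimised at B3LYP-D3(BJ)/def2-SVP, with the harmonic frequencies from there; the level and the medium stay the same throughout: B3LYP-D3(BJ)/def2-SVP, in the gas phase; a barrier means, for both members, the height above the separated molecules; the free energies are for 298.15 K, each molecule taken as an ideal gas at 1 atm; the free energy, unlike the electronic energy, counts that two separate molecules give up free motion to reach one saddle point.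

For the (methoxycarbonyl)methyl member the barrier in electronic energy is 9.2 kcal/mol, for the oxazol-2-yl member it is 3.2 kcal/mol; the gap is 6.0 kcal/mol, and the lower barrier is the oxazol-2-yl member's.

In free energy the calculation gives 23.5 kcal/mol for the (methoxycarbonyl)methyl member and 17.0 kcal/mol for the oxazol-2-yl member; the gap is 6.5 kcal/mol, and the lower barrier is the oxazol-2-yl member's.

The barriers move by +14.3 kcal/mol for the (methoxycarbonyl)methyl member and by +13.8 kcal/mol for the oxazol-2-yl member between electronic energy and free energy; the gap, the oxazol-2-yl member's barrier less the (methoxycarbonyl)methyl member's, goes from -6.0 kcal/mol to -6.5 kcal/mol: a move of 0.5 kcal/mol.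

For the 327 pairs counted in this class, which 313 reactions make up, the sizes of the moves have these medians: 12.8 kcal/mol for a barrier, 0.6 kcal/mol for a gap; for eight of ten gaps the move is 1.1 kcal/mol or less; among the 226 pairs with a called gap in electronic energy the order is the same in free energy for 196, the other way round for none and too close to call for 30; this pair is among those counted.

Turning to a further pair of the class, carry the gap over from electronic energy to free energy unchanged and allow 1.1 kcal/mol, which covers eight cases of ten; a barrier by itself moves by 12.8 kcal/mol in the median, at least twice as far as a gap (0.6 kcal/mol); none of these numbers says how accurate the harmonic treatment is.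

Here the gap moves by 0.5 kcal/mol, which is within the allowance of 1.1 kcal/mol; and the order stands: the lower barrier is the oxazol-2-yl member's in electronic energy and in free energy.

How often such an estimate holds was counted on some computed cases of the class; for further cases it may hold less often.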